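The ring of atoms in which the bonds change, at the saddle point of `C[C:1](/[N:5]=[C:6](/N)O)=[CH2:2]>>C[C:1]1=[N:5][C:6](N)(O)[CH2:2]1`, consists of four atoms: C1, C2, C6 and N5. A carbon-carbon bond forms, a carbon-nitrogen single bond becomes a double bond, a carbon-carbon double bond becomes a single bond and a carbon-nitrogen double bond becomes a single bond: this pattern the step shares with the other members of its class, steps that start from one molecule, all from a public data set, all recomputed at one level. The class takes in which changing bonds share an atom and leaves out all else in a structure; in size the members go up to 10 non-hydrogen atoms.

What is the starting molecule? It is one open chain of reacting atoms in the order C2, C1, N5, C6. C2 is a methylene end, doubly bonded to C1. C1 carries a methyl group and is singly bonded to N5. N5 carries no hydrogen and is doubly bonded to C6. C6 carries an amino group and a hydroxyl group.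

Which atoms become joined? C2 and C6, the two ends of that chain, which C1 and N5 separate as drawn. The new bond C6-C2 forms between them. C1-C2 drops to a single bond, C1-N5 rises to a double bond, and C6-N5 drops to a single bond.

What is new in the product? A ring of C1, N5, C6 and C2, closed by the new bond. C6 now bears four non-hydrogen neighbours: the amino group, the hydroxyl group, N5 and C2. The methylene C2 now links C1 and C6.

B3LYP-D3(BJ)/def2-SVP, gas phase, for energies, geometries and harmonic frequencies alike; in this class one molecule passes through the saddle point, and both barriers count from the minimum at the reactant end of the path. To the electronic barrier is added the change in zero-point energy, the energy that a molecule's vibrations keep even at absolute zero. In electronic energy the barrier is 48.7 kcal/mol, with zero-point energy 46.7 kcal/mol: this step's correction comes to -2.0 kcal/mol. Over 190 counted steps of the class: a median correction of -0.9 kcal/mol, -1.7 kcal/mol to -0.4 kcal/mol for four in five; this step's correction lies under that range. A margin of 0.8 kcal/mol around the electronic barrier less 0.9 kcal/mol took in at least four in five of these steps: keep it for a further step. The rule's answer for this step is 47.8 kcal/mol, the calculated barrier 46.7 kcal/mol; they part by 1.1 kcal/mol: outside the margin.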